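A: Take the drawn molecule, `C=[C:9]1[O:2][C:3](=O)[C@:8]1(C)C(=O)N(C)C`. Its ring has four atoms. C9 carries an exocyclic methylene and is bonded to O2 and C8. C3 is a carbonyl carbon between O2 and C8. C8 is quaternary, with a methyl group and the dimethylamide group on it.

B: Which ring bonds can go?

A: Two opposite pairs. One path is the loss of a ketene: `C=[C:9]1[O:2][C:3](=O)[C@:8]1(C)C(=O)N(C)C>>C=[C:9]=[O:2].CN(C)C(=O)[C:8](C)=[C:3]=O`. Here C8-C9 and C3-O2 break, while C8-C3 and O2-C9 each rise to a double bond. The small fragment is `C=C=O`, and `CC(=C=O)C(=O)N(C)C` keeps the methyl and dimethylamide groups. The other path is the loss of carbon dioxide: `C=[C:9]1[O:2][C:3](=O)[C@@:8]1(C)C(=O)N(C)C>>C=[C:9]=[C:8](C)C(=O)N(C)C.O=[C:3]=[O:2]`. Here C8-C3 and O2-C9 break, while C8-C9 and C3-O2 each rise to a double bond. The carbon dioxide leaves `C=C=C(C)C(=O)N(C)C` behind, again with both groups in place. The reactants drawn for the two paths are mirror images, and either enantiomer can take either path.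

B: So the same four ring bonds are in play, with the roles swapped. Does either path cut a different kind of bond?

A: Each path cuts one carbon-carbon bond and one carbon-oxygen bond. The difference lies in the partners. O2 ends up double-bonded to C9 on the ketene path and to C3 on the carbon dioxide path. C8 ends up double-bonded to C3 on the ketene path and to C9 on the carbon dioxide path.

B: What would one expect from the structures alone?

A: The forecaster reasoned that carbon dioxide would give a strong pull as an exceptionally stable small molecule. It thought that the amide carbonyl would stabilize the new double bond at C8 by conjugation. The forecaster argued that two reactive ketenes would offer no such pull. It judged that breaking C8-C9 would cost more than breaking the polar C3-O2 bond. The forecaster expected that the loss of carbon dioxide path would have the lower barrier. The level is ωB97M-V/def2-TZVP//B3LYP-D3(BJ)/def2-SVP in the gas phase and the energies are given in electronic energy, unless something else is named; a barrier is counted from the reactant at its lowest located minimum. The blind forecast that the loss of carbon dioxide path would have the lower barrier does not hold: the barrier in electronic energy above the reactant at its lowest located minimum at ωB97M-V/def2-TZVP//B3LYP-D3(BJ)/def2-SVP in the gas phase on the loss of carbon dioxide path, 50.7 kcal/mol, and that on the loss of a ketene path, 50.5 kcal/mol, are about the same.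

B: Now the saddle points. Which distances should we look at?

A: The two breaking bonds of each path. Going up the first path, the calculation has C8-C9 at 1.77 Å and C3-O2 at 2.29 Å at the transition state of the loss of a ketene path. Beside it stands C8-C3 at 1.80 Å and O2-C9 at 2.13 Å at the transition state of the loss of carbon dioxide path.

B: And the gap between the two barriers?

A: The barrier in electronic energy above the reactant at its lowest located minimum at ωB97M-V/def2-TZVP//B3LYP-D3(BJ)/def2-SVP in the gas phase of the loss of a ketene path and that of the loss of carbon dioxide path lie 0.2 kcal/mol apart, which counts as about the same. The loss of a ketene path and the loss of carbon dioxide path lie too close to name a winner.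

B: What can still be compared at the two transition states?

A: The bond orders. By bond order is meant the Wiberg bond order in the IAO basis, at B3LYP-D3(BJ)/def2-SVP. On that measure, the mean share of their change in bond order that the two breaking bonds have made at the transition state of the loss of carbon dioxide path, 60%, and that at the transition state of the loss of a ketene path, 63%, are about the same.

B: Do the two breaking bonds of a path keep pace with each other?

A: The synchronicity at the transition state of the loss of a ketene path, 0.63, is smaller than that at the transition state of the loss of carbon dioxide path, 0.70. At the transition state of the loss of a ketene path, C3-O2 is further along than C8-C9, and at the transition state of the loss of carbon dioxide path, O2-C9 is further along than C8-C3.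

B: Where do the saddle points stand along the paths?

A: The transition state is late in both paths.

B: And the two product sides?

A: The reaction energy in electronic energy between the separate, relaxed molecules of the two sides at ωB97M-V/def2-TZVP//B3LYP-D3(BJ)/def2-SVP in the gas phase on the loss of carbon dioxide path, -1.1 kcal/mol, is lower than that on the loss of a ketene path, 25.1 kcal/mol.

B: What do the barriers look like at the level of the geometries?

A: In the calculation, the barrier in electronic energy above the reactant at its lowest located minimum at B3LYP-D3(BJ)/def2-SVP in the gas phase on the loss of a ketene path, 48.3 kcal/mol, is higher than that on the loss of carbon dioxide path, 46.4 kcal/mol.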